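Acetoxymethyl member: `CC(=O)OC[C:1](/[CH:9]=[N:5]/C)=[N+:2]=[N-:3]>>CC(=O)OC[c:1]1[cH:9][n:5](C)[n:3][n:2]1`. Hydrogen member: `C/[N:5]=[CH:9]/[CH:1]=[N+:2]=[N-:3]>>C[n:5]1[cH:9][cH:1][n:2][n:3]1`.

As drawn, from left to right, either reaction is a ring closure of an alpha-diazoimine to a 1,2,3-triazole.

Same in both: a methyl on the imine nitrogen N5, the imine carbon C9 joined to the diazo carbon C1, and the diazo unit running C1, N2, N3. The terminal diazo nitrogen N3 and the imine nitrogen N5 are the two ends that meet. N5-N3 forms and closes the ring, and no bond breaks as drawn. C9-C1 rises to a double bond, and N5-C9 and C1-N2 each drop to a single bond. The methyl stays on N5. The one change sits on C1. In the acetoxymethyl member, C1 carries a methylene whose oxygen belongs to an acetate ester; in the hydrogen member, C1 carries a plain hydrogen. The changed group sits on neither end of the new bond: C1 is joined to N2 and to C9, and those two are the neighbours of N3 and N5. Each product is a triazole, with a five-membered ring of three nitrogens and two carbons and a methyl on a ring nitrogen. The acetoxymethyl member's product keeps the ester side chain on a ring carbon, and the hydrogen member's has a hydrogen there.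

At 1.0 kcal/mol or less a gap counts as too close to call; a barrier means, for both members, the height above the reactant at its lowest located minimum; every barrier below is an electronic energy in the gas phase; the energies at both levels rest on the geometries optimised at B3LYP-D3(BJ)/def2-SVP.

At M06-2X/def2-TZVP one finds a barrier of 11.2 kcal/mol for the acetoxymethyl member and of 12.2 kcal/mol for the hydrogen member; with 1.0 kcal/mol between the two, the barriers are too close to call.

The acetoxymethyl member comes to a barrier of 8.5 kcal/mol at ωB97M-V/def2-TZVP, the hydrogen member to one of 9.7 kcal/mol; between the two lies a gap of 1.2 kcal/mol, the acetoxymethyl member being the lower.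

With the change of level the acetoxymethyl member's barrier moves by -2.7 kcal/mol and the hydrogen member's by -2.5 kcal/mol; the gap between the two, counted as the hydrogen member's barrier less the acetoxymethyl member's, changes from +1.0 kcal/mol to +1.2 kcal/mol, by 0.2 kcal/mol.

Among 31 counted pairs that 31 reactions of the class form, 2.5 kcal/mol is the median size of a barrier's move and 0.5 kcal/mol that of a gap's; eight of ten gaps move by 0.8 kcal/mol or less; the order that is called at M06-2X/def2-TZVP, in 18 pairs, stands at ωB97M-V/def2-TZVP in 14, is turned round in none and is too close to call in 4; the count holds this pair too.

Should a further pair of this class come up, what the gap is at M06-2X/def2-TZVP serves as the estimate at ωB97M-V/def2-TZVP, and 0.8 kcal/mol is what eight of ten keep within; a barrier by itself moves by 2.5 kcal/mol in the median, at least twice as far as a gap (0.5 kcal/mol); what is counted is how the change of level carries through a pair, not the error of either level.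

This pair's gap moves by 0.2 kcal/mol, within the 0.8 kcal/mol that eight of ten keep; and an order that cannot be called at M06-2X/def2-TZVP is called at ωB97M-V/def2-TZVP: the lower barrier is the acetoxymethyl member's.

How often such an estimate holds was counted on some computed cases of the class; for further cases it may hold less often.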